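`C[C:8](C)=[CH:3][CH:6]=[O:4].C1CO[CH:7]=[CH:9]C1`

Two methyl groups sit on C8, at one end of `C[C:8](C)=[CH:3][CH:6]=[O:4]`, and O4 sits on C6 at the other end as the aldehyde oxygen. In `[CH:9]1=[CH:7]OCCC1`, C7 carries the ring oxygen, C9 carries a ring methylene group, and the double bond joins C7 to C9. That ring has six atoms.

Which bonds change? Written out, the step is `C[C:8](C)=[CH:3][CH:6]=[O:4].C1CO[CH:7]=[CH:9]C1>>C[C:8]1(C)[CH:3]=[CH:6][O:4][C@H:7]2OCCC[C@@H:9]12`. Two bonds form, C8-C9 and O4-C7. C3-C6 rises to a double bond, while C8-C3, C6-O4 and C9-C7 each drop to a single bond. The reacting atoms form a ring of six atoms at the transition state, and its shape is exo. The step drawn here, read from left to right, is a hetero-Diels-Alder reaction of a heterodiene with an alkene.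

What would one expect from these structures alone? The forecaster reasoned that the ring oxygen on C7 would push electron density onto C9 and that C8 would be the electrophilic end of the enal. The forecaster concluded that C8-C9 would change before O4-C7. The two methyl groups on C8 should hold that bond back, and the forecaster inferred that the path would run in one stage. The forecaster judged that a step releasing energy and building a ring from two separate molecules would have an early transition state. The forecaster guessed a barrier height from the two methyl groups on C8.

Now the path itself, from the reactant end. Energies are given in electronic energy at B3LYP-D3(BJ)/def2-SVP in the gas phase and a barrier is counted from the complex of the two partners, unless something else is named. Throughout, the charges are IAO charges and the bond orders are of Wiberg's kind, in the IAO basis.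

Where does the transition state lie? The transition state comes at 45% of the stretch of the path in which the bonds change. Look at C8-C9 and O4-C7 there: the point at 45% of the stretch of the path in which the bonds change has an electronic energy at B3LYP-D3(BJ)/def2-SVP in the gas phase of 29.8 kcal/mol above the complex of the two partners, with 2.06 Å for C8-C9 (bond order 0.50), 2.18 Å for O4-C7 (0.26).

How far have these two bonds changed at that saddle point? The blind forecast that the transition state would be early does not hold: at the transition state the two forming bonds stand, on average, at 40% of their change in bond order; under 40% counts as early and over 60% as late, so it is central; the per cent of the stretch measures something else, the place on the way.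

And what of the sequence of C8-C9 and O4-C7? C8-C9 is half changed at 44% of the stretch of the path in which the bonds change, and O4-C7 is half changed at 63% of that stretch. The blind forecast that C8-C9 would change before O4-C7 along the path has the numbers leaning in its favour: they put C8-C9 ahead, though not by enough on every measure for a firm call.

Do the bonds change in one stage? The forecast that the path would run in one stage holds: along the path the bonds change in one stage.

How high is the barrier? The calculation gives a barrier of 33.3 kcal/mol at ωB97M-V/def2-TZVP//B3LYP-D3(BJ)/def2-SVP in the gas phase, in electronic energy, above the complex of the two partners. The path's own figure is a barrier of 29.8 kcal/mol at B3LYP-D3(BJ)/def2-SVP in the gas phase, in electronic energy, above the complex of the two partners. The blind forecast of 21.0 kcal/mol for the barrier in electronic energy above the complex of the two partners at B3LYP-D3(BJ)/def2-SVP in the gas phase proved 8.8 kcal/mol too low.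

Back on the path, C8-C9 and O4-C7 are again the bonds to look at. The point at 97% of the stretch of the path in which the bonds change has an electronic energy at B3LYP-D3(BJ)/def2-SVP in the gas phase of 1.3 kcal/mol above the complex of the two partners, with 1.58 Å for C8-C9 (bond order 0.95), 1.59 Å for O4-C7 (0.79). The point at 97% of that stretch is not the path's end: its energy stands 21.7 kcal/mol above the minimum at the product end of the path. The calculation finds a -20.4 kcal/mol reaction energy at B3LYP-D3(BJ)/def2-SVP in the gas phase, in electronic energy, between the minima at the two ends of the path.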